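A benzene ring, a trifluoromethyl group and a methyl group sit on or next to the reacting atoms of this reaction: `CCC(=O)c1cc[c:2]([O:6]/[C:5](C(F)(F)F)=[N:8]/C)cc1>>CCC(=O)c1cc[c:2]([N:8](C)[C:5](C(F)(F)F)=[O:6])cc1`.

As drawn, from left to right, this step is a Chapman rearrangement.

What is the reactant? It is an aryl imidate, a neutral molecule with no formal charge on any atom. C2 is a carbon of the benzene ring, and it carries O6. Para to C2, the same ring carries a propanoyl group, a ketone with an ethyl chain on its carbonyl carbon. O6 has two single bonds, one to C2 and one to C5. C5 bears the trifluoromethyl group and a double bond to N8. N8 bears the methyl group and has no bond to the ring. The four atoms C2, O6, C5 and N8 are linked as an open chain, with C2 and N8 at its two ends.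

Which bonds change between these atoms? Four do. C2-N8 forms and C2-O6 breaks. O6-C5 rises to a double bond, and C5-N8 drops to a single bond. No bond to hydrogen is touched, and the propanoyl group and the trifluoromethyl group keep their bonds as drawn.

What is new in the product? It is a neutral amide and an isomer of the reactant, with one molecule on each side of the arrow. The ring now carries nitrogen at C2: N8 bears three carbons, namely C2, C5 and the methyl carbon, and O6 is a carbonyl oxygen bonded to C5 alone.

B3LYP-D3(BJ)/def2-SVP, gas phase, for energies, geometries and harmonic frequencies alike; in this class one molecule passes through the saddle point, and both barriers count from the reactant at its lowest located minimum. Zero-point energy is what a molecule's vibrations keep at absolute zero; a barrier takes in its change from starting point to saddle point. This reaction's barrier: 41.9 kcal/mol in electronic energy, 40.0 kcal/mol with zero-point energy; the correction is -1.9 kcal/mol. 127 reactions of the class are counted: their median correction is -1.7 kcal/mol, and four of five run from -1.9 kcal/mol to -1.4 kcal/mol. Among these reactions a correction of -1.7 kcal/mol brought the electronic barrier to the one with zero-point energy, within a margin of 0.3 kcal/mol, in at least four cases in five. For this reaction the median correction gives 40.2 kcal/mol, the computed barrier 40.0 kcal/mol: a gap of 0.2 kcal/mol, inside the margin.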